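The ring of atoms in which the bonds change has five members at the transition state of `CC(C)/[CH:2]=[S+:5]/[O-:3].Fc1ccccc1[C:8]#[CH:1]>>CC(C)[C@H:2]1[S:5][O:3][CH:1]=[C:8]1c1ccccc1F`: C2, S5, O3, C1 and C8, in that order around.

Left side first. The reactant `CC(C)/[CH:2]=[S+:5]/[O-:3]` is a carbon-sulfur-oxygen chain: C2 is double-bonded to S5, S5 is singly bonded to O3, with a formal plus on S5 and a formal minus on O3. C2 carries one hydrogen and the isopropyl group. Its partner `[CH:1]#[C:8]c1ccccc1F` is a terminal alkyne: C1 carries the hydrogen and C8 carries the aryl ring, with the fluorine on the ring carbon next to the one that holds C8.

Now the right side, `CC(C)[C@H:2]1[S:5][O:3][CH:1]=[C:8]1c1ccccc1F`. The two ends of the chain have met the two ends of the alkyne: C2 is bonded to C8 and O3 is bonded to C1. Note the orientation as drawn. The oxygen end goes to the hydrogen-bearing alkyne carbon, and the isopropyl-bearing carbon goes to the aryl-bearing one. Two bonds form, C2-C8 and O3-C1, and nothing breaks. C2-S5 drops to a single bond. C8-C1 drops to a double bond. S5-O3 is drawn single on both sides. The formal charges are gone from the drawn product. Its ring reads C2, S5, O3, C1, C8, with sulfur between C2 and O3, and oxygen on the alkene carbon C1. C2 is a stereocentre in the product, holding hydrogen, the isopropyl group, S5 and C8. No bond of the aryl ring or of the isopropyl group changes.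

How high is the pass over this saddle point?

Energies are electronic, at B3LYP-D3(BJ)/def2-SVP; the barrier is counted from the complex of the two partners; each number in a solvent rests on single points at the gas-phase geometries and is set against the gas phase; 0.5 kcal/mol or less counts as about the same.

The calculation finds a barrier of 17.8 kcal/mol in the gas phase.

The conductor-like model raises the barrier by 1.7 kcal/mol in acetonitrile and raises it by 0.9 kcal/mol in toluene.

SMD raises the barrier by 1.3 kcal/mol in acetonitrile and raises it by 0.6 kcal/mol in toluene.

Which of the two continuum models is used, the conductor-like one or SMD, moves the barrier by no more than 0.5 kcal/mol for either solvent.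

By charge is meant the IAO charge.

The labelled atoms are C2, S5 and O3 of the carbon-sulfur-oxygen chain and C8 and C1 of the alkyne: C2-C8 and O3-C1 form, C2-S5 drops to a single bond and C8-C1 drops to a double bond.

The labelled atoms bear 0.47 e less charge, whatever its sign, at the transition state than at the reactant end of the path.

In every 100 steps computed alike whose labelled atoms bear over 0.10 e less charge, signs aside, at the transition state, acetonitrile in the conductor-like model lowers the barrier in 31, raises it in 34 and leaves it about the same in 35: this step belongs to the 34 with the higher barrier; in SMD acetonitrile raises this step's barrier. The def2-SVP basis is too small for the bonds of oxidised sulfur. This step's gas-phase barrier is better taken from ωB97M-V/def2-TZVP, which on the same geometries gives 26.0 kcal/mol.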